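In `Fc1ccc([N:5]=[N+:9]=[N-:7])cc1.C/[CH:3]=[CH:4]/C=O>>C[C@@H:3]1[N:7]=[N:9][N:5](c2ccc(F)cc2)[C@H:4]1C=O`, a para-fluorophenyl group sits on N5, a methyl group on C3 and a formyl group on C4. The step drawn here, read from left to right, is a 1,3-dipolar cycloaddition of an azide to an alkene.

The azide is an aryl azide, `Fc1ccc([N:5]=[N+:9]=[N-:7])cc1`: a chain of three nitrogens in which N5 is bonded to a ring carbon of the arene, N9 in the middle carries a formal positive charge and N7 at the end carries a formal negative charge. The fluorine stands on the ring carbon opposite the one bonded to N5. The alkene is crotonaldehyde, `C/[CH:3]=[CH:4]/C=O`, drawn with a trans double bond between C3 and C4. Each of these two carbons bears one hydrogen. The methyl group and the formyl group lie on opposite sides of that double bond, and the carbon of the formyl group is joined directly to C4. The carbon-oxygen double bond is drawn unchanged on both sides of the arrow.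

Two bonds form between the two molecules. N5-C4 forms, joining the aryl-bearing nitrogen to the carbon with the formyl group, and N7-C3 forms, joining the end nitrogen to the carbon with the methyl group. N5-N9 drops to a single bond, and C4-C3 drops to a single bond. N7-N9 is drawn as a double bond on both sides of the arrow. At the saddle point the reacting atoms form a ring of five atoms, and the carbonyl of the formyl group is s-trans to the reacting double bond beside it.

The product, drawn without formal charges, holds a new five-membered ring of three nitrogens and two carbons: N5 now bears the aryl group, C4 the formyl group and a hydrogen, C3 the methyl group and a hydrogen, and both carbons are drawn as stereocentres.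

Barriers from the separated molecules, in electronic energy, in the gas phase, on geometries optimised at B3LYP-D3(BJ)/def2-SVP. At M06-2X/def2-TZVP this step's barrier is 22.6 kcal/mol, at ωB97M-V/def2-TZVP 20.2 kcal/mol: a move by -2.4 kcal/mol. Over 443 steps of the class, computed alike, that change has a median of -2.4 kcal/mol; its middle eight tenths run from -2.7 kcal/mol to -1.9 kcal/mol: this step lies inside that span. The barrier at M06-2X/def2-TZVP with the class's median added came within 0.5 kcal/mol of the barrier at ωB97M-V/def2-TZVP in eight of ten or more of these steps: allow for as much on a next step of the class. For this step the sum is 20.2 kcal/mol and the barrier at ωB97M-V/def2-TZVP 20.2 kcal/mol: 0.0 kcal/mol apart, within the allowance.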